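The bonds to be made in `C=C/[CH:9]=[N+:6](\C)[CH2-:1].C/[CH:5]=[CH:4]/OC(F)(F)F>>C=C[C@H:9]1[N:6](C)[CH2:1][C@H:5](C)[C@H:4]1OC(F)(F)F` are C9-C4 and C1-C5, and the drawing marks none for outright breaking. C9-N6 drops to a single bond, and C4-C5 drops to a single bond.

The step drawn here, read from left to right, is a 1,3-dipolar cycloaddition of an azomethine ylide to an alkene.

Partner A is `C=C/[CH:9]=[N+:6](/[CH2-:1])C`, which bears C1, N6 and C9, and partner B is `C/[CH:5]=[CH:4]/OC(F)(F)F`, which bears C4 and C5. In partner A, N6 carries the positive formal charge and a methyl group, C1 is a methylene end with the negative formal charge, and C9 bears a vinyl group. In partner B, C5 bears a methyl group and C4 the trifluoromethoxy group. The product joins N6, C1, C5, C4 and C9 in a five-membered ring.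

Several questions remain open in the drawing. Has one new bond come further than the other at the saddle point? Where between reactant and product does that point lie? Which partner supplies electrons, what does it cost to bend each partner into shape, and how high is the climb?

The optimised transition state is exo, with the reacting atoms in a ring of five, and it has a single imaginary frequency of 321i cm-1. Endo and exo go by the alkene's methyl group here, and not by its ether group. The two new bonds stand at 2.41 Å for C9-C4 and 2.38 Å for C1-C5 at the transition state. The product end of the path has C9-C4 at 1.55 Å at the product end of the path and C1-C5 at 1.56 Å.

For what comes next, by bond order is meant the Wiberg bond order in the IAO basis, by charge the IAO charge, at B3LYP-D3(BJ)/def2-SVP. The new bonds carry a C9-C4 bond order of 0.24 at the transition state and a C1-C5 bond order of 0.28. C1-C5 and C9-C4 are about equally far along at the transition state, and the calculation assigns a synchronicity of 0.92 at the transition state. How do the two bonds share the motion across the saddle point? Of the stretching of the two forming bonds in the imaginary mode, C9-C4 makes up 39%. Within the partners, the same structure has a C9-N6 bond order of 1.27 at the transition state and a C4-C5 bond order of 1.60, next to an N6-C1 bond order of 1.32. On average the two forming bonds stand at 26% of their change in bond order, and this is an early transition state. Along the path the bonds change in one stage.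

Now the electrons: which way do they go? Partner A has given up 0.16 e of charge at the transition state, and partner B has taken up 0.16 e of charge at the transition state. At the methylene end, C1 carries -0.34 e on C1 at the reactant end of the path and -0.27 e on C1 at the transition state. The frontier orbitals of the two partners offer a second view of the same question. The gap from the HOMO of partner B to the LUMO of partner A at B3LYP-D3(BJ)/def2-SVP, 6.1 eV, is larger than the gap from the HOMO of partner A to the LUMO of partner B at B3LYP-D3(BJ)/def2-SVP, 4.3 eV.

The energies remain. Unless something else is named, barriers are counted from the complex of the two partners and given in electronic energy, in the gas phase, at PBE0-D3(BJ)/def2-TZVP//B3LYP-D3(BJ)/def2-SVP. What does the bending of each partner cost? The electronic distortion energy of partner A at B3LYP-D3(BJ)/def2-SVP in the gas phase, 7.1 kcal/mol, and that of partner B, 8.0 kcal/mol, are about the same. Set against this cost is an electronic interaction energy of -17.5 kcal/mol between the two distorted partners at the transition state at B3LYP-D3(BJ)/def2-SVP in the gas phase.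

How high, then, is the climb from the complex? The calculation arrives at a barrier that comes to 5.5 kcal/mol in electronic energy above the complex of the two partners at PBE0-D3(BJ)/def2-TZVP//B3LYP-D3(BJ)/def2-SVP in the gas phase. The step closes the ring with a reaction energy that comes to -54.8 kcal/mol in electronic energy between the minima at the two ends of the path at PBE0-D3(BJ)/def2-TZVP//B3LYP-D3(BJ)/def2-SVP in the gas phase.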